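The bonds to make and to change all stand in this drawing: `CS/[CH:3]=[CH:5]/[CH:7]=[CH2:9].C1COC([CH:1]=[O:4])O1>>CS[C@H:3]1[CH:5]=[CH:7][CH2:9][C@H:1](C2OCCO2)[O:4]1`. Two bonds form, C9-C1 and C3-O4, and no bond breaks outright. Along the carbon chain, C5-C3 drops to a single bond, C9-C7 drops to a single bond and C7-C5 rises to a double bond. On the other partner, C1-O4 drops to a single bond. C3 carries the methylthio group, C1 carries a five-membered ring with two oxygens, and the new ring in the product has six atoms, one of them O4. As drawn, from left to right, this step is a hetero-Diels-Alder reaction of a diene with a heterodienophile.

The structures come from B3LYP-D3(BJ)/def2-SVP: the saddle point and the minima on both sides were optimised there, and each other level is a single point on those geometries. At the saddle point the reacting atoms form a ring of six atoms, and the shape is exo.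

Anyone planning this reaction has three plain questions. How high is the barrier at the level that found the structures? What do the other levels give on those structures? How far does each stand from the number at the geometry's own level?

Energies are given in electronic energy at B3LYP-D3(BJ)/def2-SVP in the gas phase and a barrier is counted from the separated molecules, unless something else is named. On that footing the step shows a barrier that comes to 8.1 kcal/mol above the separated molecules, in electronic energy at B3LYP-D3(BJ)/def2-SVP in the gas phase. The first single point returns a barrier that comes to 17.8 kcal/mol above the separated molecules, in electronic energy at B3LYP/6-31G(d)//B3LYP-D3(BJ)/def2-SVP in the gas phase. The next one changes the basis set alone, and there the calculation arrives at a barrier that comes to 13.1 kcal/mol above the separated molecules, in electronic energy at B3LYP-D3(BJ)/def2-TZVP//B3LYP-D3(BJ)/def2-SVP in the gas phase. Another functional on that basis set brings a barrier that comes to 14.2 kcal/mol above the separated molecules, in electronic energy at ωB97M-V/def2-TZVP//B3LYP-D3(BJ)/def2-SVP in the gas phase. The last single point, again on that basis set, returns a barrier that comes to 16.1 kcal/mol above the separated molecules, in electronic energy at ωB97X-D/def2-TZVP//B3LYP-D3(BJ)/def2-SVP in the gas phase.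

Now the other end of the path: where does the product lie against the starting molecules? The geometry's own level puts it at a -34.9 kcal/mol reaction energy between the separate, relaxed molecules of the two sides, in electronic energy at B3LYP-D3(BJ)/def2-SVP in the gas phase. The next two levels bring a -26.1 kcal/mol reaction energy between the separate, relaxed molecules of the two sides, in electronic energy at B3LYP/6-31G(d)//B3LYP-D3(BJ)/def2-SVP in the gas phase and a -26.1 kcal/mol reaction energy between the separate, relaxed molecules of the two sides, in electronic energy at B3LYP-D3(BJ)/def2-TZVP//B3LYP-D3(BJ)/def2-SVP in the gas phase. The remaining two bring a -35.0 kcal/mol reaction energy between the separate, relaxed molecules of the two sides, in electronic energy at ωB97M-V/def2-TZVP//B3LYP-D3(BJ)/def2-SVP in the gas phase and a -32.2 kcal/mol reaction energy between the separate, relaxed molecules of the two sides, in electronic energy at ωB97X-D/def2-TZVP//B3LYP-D3(BJ)/def2-SVP in the gas phase.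

Last comes the distance of each barrier from the geometry's own level, taken in the same order. For the first single point, going from B3LYP-D3(BJ)/def2-SVP to B3LYP/6-31G(d)//B3LYP-D3(BJ)/def2-SVP, in electronic energy in the gas phase, raises the barrier, counted from the separated molecules, by 9.7 kcal/mol. For the change of basis set alone, going from B3LYP-D3(BJ)/def2-SVP to B3LYP-D3(BJ)/def2-TZVP//B3LYP-D3(BJ)/def2-SVP, in electronic energy in the gas phase, raises the barrier, counted from the separated molecules, by 5.0 kcal/mol. For the next functional, going from B3LYP-D3(BJ)/def2-SVP to ωB97M-V/def2-TZVP//B3LYP-D3(BJ)/def2-SVP, in electronic energy in the gas phase, raises the barrier, counted from the separated molecules, by 6.1 kcal/mol. And for the final one, going from B3LYP-D3(BJ)/def2-SVP to ωB97X-D/def2-TZVP//B3LYP-D3(BJ)/def2-SVP, in electronic energy in the gas phase, raises the barrier, counted from the separated molecules, by 8.0 kcal/mol.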